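Notes to self on this ring opening. The starting material is a four-membered ring, `CO[C@:1]1(C)[CH2:9][CH:6]=[N:3]1`. C1 carries a methoxy group and a methyl group, and it is bonded to N3 and to the methylene carbon C9. C6 carries one hydrogen and sits between C9 and N3, with a double bond to N3. Both substituents stand on the same ring carbon; the methylene end of the ring has only hydrogens.

The whole step as drawn: `CO[C@:1]1(C)[CH2:9][CH:6]=[N:3]1>>CO/[C:1](C)=[N:3]/[CH:6]=[CH2:9]`.

As drawn, from left to right, this step is a four-electron ring opening of a 1-azetine.

Reading the two sides against each other: C9-C1 breaks, and no new bond appears between atoms that were apart. C9-C6 rises to a double bond, N3-C1 rises to a double bond, and C6-N3 drops to a single bond. The methoxy and methyl groups stay on C1, and the product is an open chain.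

For everything on bond changes below, the charges are IAO charges and the bond orders are of Wiberg's kind, in the IAO basis, at B3LYP-D3(BJ)/def2-SVP.

Open questions for the saddle point. How stretched is the breaking bond there? How far have its neighbours moved toward their product orders? Which end of the breaking bond takes on electrons? Does the reorganisation come in one stage or in several?

The breaking bond goes from C9-C1 at 1.58 Å at the reactant end of the path to C9-C1 at 2.09 Å at the transition state. In bond order terms the optimised structure has C9-C1 with a bond order of 0.50, and C9-C1 has covered 49% of the way to its product bond order. The neighbours in the ring show C9-C6 with a bond order of 1.32, N3-C1 with a bond order of 1.21 and C6-N3 with a bond order of 1.60. The transition state is central, and along the path the bonds change in one stage.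

Now the two ends of the breaking bond. Charge on the methylene end runs from -0.32 e on C9 at the reactant end of the path to -0.42 e on C9 at the transition state. At the substituted end it runs from 0.34 e on C1 at the reactant end of the path to 0.37 e on C1 at the transition state.

Last, the energy. What follows is enthalpy at PBE0-D3(BJ)/def2-SVP on geometries from B3LYP-D3(BJ)/def2-SVP in the gas phase wherever nothing else is named, with each barrier counted from the reactant at its lowest located minimum. Getting to the saddle point costs a 23.5 kcal/mol barrier in enthalpy above the reactant at its lowest located minimum at PBE0-D3(BJ)/def2-SVP//B3LYP-D3(BJ)/def2-SVP in the gas phase. Where does the step end? The open chain comes out with a reaction energy of -16.7 kcal/mol in enthalpy between the separate, relaxed molecules of the two sides at PBE0-D3(BJ)/def2-SVP//B3LYP-D3(BJ)/def2-SVP in the gas phase.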